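Start with what the forecaster could see, and what it could not. You get the same view: the structures, the bonds that change, the level and the medium were open to it, and every number of the calculation stayed hidden. Here is the reaction: `CC(=O)[N-:5]/[N+:7](C)=[N:8]/C.C[Se][CH:4]=[CH2:1]>>C[Se][C@H:4]1[N:8](C)[N:7](C)[N:5](C(C)=O)[CH2:1]1`. As drawn, from left to right, this step is a 1,3-dipolar cycloaddition of an azimine to an alkene. Partner A is `C/[N:8]=[N+:7](\C)[N-:5]C(C)=O`, which bears N5, N7 and N8, and partner B is `[CH2:1]=[CH:4][Se]C`, which bears C1 and C4.

What can you read off the drawing? N5 carries the acetyl group, N7 stands in the middle of the chain with a methyl group, and N8 carries the other methyl group. The chain is drawn with a negative charge on N5 and a positive charge on N7. In partner B, C4 bears the methylseleno group and C1 is the bare methylene end. Which bonds change in the drawing? N8-C4 forms, and N5-C1 forms. N8-N7 drops to a single bond, and C4-C1 drops to a single bond. Look at the product and you see a ring of five atoms, three nitrogens and two carbons.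

What did the forecaster make of all this? The forecaster reasoned that the selenium lone pair would feed the alkene and make C1 the electron-rich end. It thought the acetyl group would make N5 a poorer nucleophile. It pictured N8 as the electrophilic end of the dipole. It judged that the electronic matching of the two ends would be less than ideal. It expected N5-C1 to be the shorter forming bond at the transition state. It expected N8-C4 to be the longer one since that bond would form at the carbon bearing selenium. The forecaster expected a central transition state. The forecaster reasoned that an azimine would be a reactive dipole facing an electron-rich alkene. It inferred a figure for the barrier from those two features.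

Now to the calculation, and to the distances. How long is the bond at the selenium-bearing carbon? The optimised structure has an N8-C4 distance of 2.22 Å at the transition state. The forecast of 2.35 Å for N8-C4 was 0.13 Å too long, which counts as a hit. Now the bond at the methylene end. The same structure shows an N5-C1 distance of 2.01 Å. The forecast of 2.15 Å for N5-C1 was 0.14 Å too long, which counts as a hit. Where do these two distances end up? In the closed ring you read an N8-C4 distance of 1.43 Å at the product end of the path and an N5-C1 distance of 1.46 Å.

How far have the bonds got at the saddle point? The charges are IAO charges and the bond orders are of Wiberg's kind, in the IAO basis, at B3LYP-D3(BJ)/def2-SVP. Along the path the bonds change in one stage. The structure carries N8-C4 with a bond order of 0.36 at the transition state and N5-C1 with a bond order of 0.43. The two bonds drawn double in the reactants show N8-N7 with a bond order of 1.34 and C4-C1 with a bond order of 1.46. N8-C4 stands at 34% of its change in bond order, and N5-C1 stands at 44% of its change in bond order. The two forming bonds have made 39% of their change in bond order on average. The blind forecast that the transition state would be central does not hold: this is an early transition state.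

Which way does charge flow between the partners? Partner A has taken up 0.04 e of charge at the transition state, and partner B has given up 0.04 e of charge at the transition state. Look at the frontier orbitals next. Partner B has the HOMO of partner B at -5.7 eV at B3LYP-D3(BJ)/def2-SVP, and partner A has the LUMO of partner A at -2.1 eV at B3LYP-D3(BJ)/def2-SVP. The gap from the HOMO of partner A to the LUMO of partner B at B3LYP-D3(BJ)/def2-SVP, 6.4 eV, is larger than the gap from the HOMO of partner B to the LUMO of partner A at B3LYP-D3(BJ)/def2-SVP, 3.6 eV.

What does all this cost? Energies are given in electronic energy at ωB97M-V/def2-TZVP//B3LYP-D3(BJ)/def2-SVP in the gas phase, unless something else is named, and a barrier is counted from the separated molecules. The transition state computed for this step is the endo one. Begin with the price of deforming each partner: the electronic distortion energy of partner A at B3LYP-D3(BJ)/def2-SVP in the gas phase, 8.9 kcal/mol, is smaller than that of partner B, 12.0 kcal/mol. Against that cost stands an electronic interaction energy of -14.3 kcal/mol between the two distorted partners at the transition state at B3LYP-D3(BJ)/def2-SVP in the gas phase. What does the whole step release? The step as drawn has a -50.2 kcal/mol reaction energy in electronic energy between the separate, relaxed molecules of the two sides at ωB97M-V/def2-TZVP//B3LYP-D3(BJ)/def2-SVP in the gas phase. And the height of the pass? One figure is a barrier of 6.5 kcal/mol in electronic energy above the separated molecules at B3LYP-D3(BJ)/def2-SVP in the gas phase. The climb comes out as a barrier of 14.2 kcal/mol in electronic energy above the separated molecules at ωB97M-V/def2-TZVP//B3LYP-D3(BJ)/def2-SVP in the gas phase. The blind forecast of 13.5 kcal/mol for the barrier in electronic energy above the separated molecules at ωB97M-V/def2-TZVP//B3LYP-D3(BJ)/def2-SVP in the gas phase was 0.7 kcal/mol too low, which counts as a hit.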